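The ring of atoms in which the bonds change has five members, and the reaction as drawn names them: `c1ccc([CH:8]=[N+:1]=[N-:4])cc1.CCOC[C:9]#[CH:5]>>CCOC[C:9]1=[CH:5][N:4]=[N:1][C@@H:8]1c1ccccc1`. As drawn, from left to right, this step is a 1,3-dipolar cycloaddition of a diazo compound to an alkyne.

C8, N1 and N4 come from `[N-:4]=[N+:1]=[CH:8]c1ccccc1`, where C8 carries the phenyl ring, N1 a formal positive charge and N4 a formal negative charge. C5 and C9 come from `[CH:5]#[C:9]COCC`. C5 is the terminal carbon there, and C9 carries the ethoxymethyl group. Two bonds form, C8-C9 and N4-C5. C8-N1 drops to a single bond. C9-C5 is a triple bond in the alkyne and a double bond in the product.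

The path crosses a saddle point, and its height can be quoted in several ways. How high does it stand in the bare electronic energy? What number appears for each other kind of energy? What do other levels give on the same geometries? And where does the step end?

Take the height first. Here the level is ωB97M-V/def2-TZVP//B3LYP-D3(BJ)/def2-SVP in the gas phase, energies are told in electronic energy and a barrier is measured from the separated molecules, save where something else is named. On that footing the step has a 14.1 kcal/mol barrier at ωB97M-V/def2-TZVP//B3LYP-D3(BJ)/def2-SVP in the gas phase, in electronic energy, above the separated molecules.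

What becomes of this number on the way through the kinds of energy? The first correction brings a 15.4 kcal/mol barrier at ωB97M-V/def2-TZVP//B3LYP-D3(BJ)/def2-SVP in the gas phase, in electronic energy with zero-point energy, above the separated molecules. The next entry is a 14.9 kcal/mol barrier at ωB97M-V/def2-TZVP//B3LYP-D3(BJ)/def2-SVP in the gas phase, in enthalpy, above the separated molecules.

And what number stands for the free energy? The calculation arrives at a 28.1 kcal/mol barrier at ωB97M-V/def2-TZVP//B3LYP-D3(BJ)/def2-SVP in the gas phase, in free energy (harmonic, 1 atm), above the separated molecules. Beside it stands a 29.3 kcal/mol barrier at ωB97M-V/def2-TZVP//B3LYP-D3(BJ)/def2-SVP in the gas phase, in free energy (low modes after Grimme, 1 atm), above the separated molecules.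

To what reference do these values belong? A standard state names the concentration or pressure to which a free energy refers each species. A change of that reference brings a 26.3 kcal/mol barrier at ωB97M-V/def2-TZVP//B3LYP-D3(BJ)/def2-SVP in the gas phase, in free energy (harmonic, 1 M), above the separated molecules. Its companion value is a 27.4 kcal/mol barrier at ωB97M-V/def2-TZVP//B3LYP-D3(BJ)/def2-SVP in the gas phase, in free energy (low modes after Grimme, 1 M), above the separated molecules.

Now the methods, with the structures held fixed. What does each one give? On the geometries optimised at B3LYP-D3(BJ)/def2-SVP, the saddle point's and those of the minima on both sides, the barrier in electronic energy above the separated molecules in the gas phase comes to 9.6 kcal/mol at B3LYP-D3(BJ)/def2-SVP, 17.5 kcal/mol at B3LYP/6-31G(d), 8.0 kcal/mol at B3LYP-D3(BJ)/6-31G(d), 16.1 kcal/mol at M06-2X/def2-TZVP and 14.1 kcal/mol at ωB97M-V/def2-TZVP.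

How does each compare with the level of the geometries themselves? Taking the methods one at a time, in electronic energy in the gas phase, the change from B3LYP-D3(BJ)/def2-SVP to B3LYP/6-31G(d)//B3LYP-D3(BJ)/def2-SVP raises the barrier, counted from the separated molecules, by 7.9 kcal/mol. Next, in electronic energy in the gas phase, the change from B3LYP-D3(BJ)/def2-SVP to B3LYP-D3(BJ)/6-31G(d)//B3LYP-D3(BJ)/def2-SVP lowers the barrier, counted from the separated molecules, by 1.6 kcal/mol. Then, in electronic energy in the gas phase, the change from B3LYP-D3(BJ)/def2-SVP to M06-2X/def2-TZVP//B3LYP-D3(BJ)/def2-SVP raises the barrier, counted from the separated molecules, by 6.5 kcal/mol.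

Where does the step lead? The ring of five atoms stands closed in `CCOC[C:9]1=[CH:5][N:4]=[N:1][C@@H:8]1c1ccccc1`, with C8 bearing the phenyl ring and C9 the ethoxymethyl group. The ring closure carries a -44.0 kcal/mol reaction energy at B3LYP-D3(BJ)/def2-SVP in the gas phase, in electronic energy, between the minima at the two ends of the path. The same closure carries a -49.1 kcal/mol reaction energy at ωB97M-V/def2-TZVP//B3LYP-D3(BJ)/def2-SVP in the gas phase, in electronic energy, between the minima at the two ends of the path.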